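Bonds to make and break in `CC(=O)/[CH:7]=[N+:1](/C)[O-:3].COC[N:8]=[CH2:4]>>COC[N:8]1[O:3][N:1](C)[C@H:7](C(C)=O)[CH2:4]1`: C7-C4 and O3-N8 form, while C7-N1 and C4-N8 each drop to a single bond. The step drawn here, read from left to right, is a 1,3-dipolar cycloaddition of a nitrone to an imine. This way round is one of two ways in which these two partners could add; calculation alone does not settle which way such partners take in an experiment.

Left partner: the nitrone, with C7 doubly bonded to N1. C7 carries one hydrogen and an acetyl group. N1 carries a methyl group and the formal plus charge, and O3, singly bonded to N1, carries the formal minus charge. Right partner: the imine, where C4 is a methylene end doubly bonded to N8 and N8 carries a methoxymethyl group. The two carbon ends, C7 and C4, meet each other, and the two heteroatom ends, O3 and N8, meet each other.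

New in the product is a saturated five-membered ring made of N8, O3, N1, C7 and C4. N1 and O3 are now neutral, with O3 bonded to both nitrogens. C7 now bears C4 and is a stereocentre, drawn with one defined configuration. C4 is now a ring methylene between C7 and N8.

Gas phase, electronic energies, barriers from the separated molecules; the geometries come from B3LYP-D3(BJ)/def2-SVP. This step's numbers are for its endo transition state, which lies above the exo one. 15.6 kcal/mol at B3LYP-D3(BJ)/def2-SVP, 22.3 kcal/mol at ωB97M-V/def2-TZVP: this step's barrier moves by +6.7 kcal/mol between the two. The class's own record, 65 steps computed alike: a median move of +3.3 kcal/mol, eight of ten from +2.1 kcal/mol to +4.5 kcal/mol: this step lies over the upper end of that span. For a next step computed alike, put the ωB97M-V/def2-TZVP barrier at the B3LYP-D3(BJ)/def2-SVP barrier plus the class's median, allowance 1.2 kcal/mol: of the steps counted, eight of ten or more bear that out. With no median added, this step's two barriers, 15.6 kcal/mol and 22.3 kcal/mol, are 6.7 kcal/mol apart; the sum comes to 18.9 kcal/mol with the median, 3.4 kcal/mol away: outside the allowance. This step does not belong to the 65 steps counted.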